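Can you walk me through this reaction, from one end of its path to the other?

Gladly. At the reactant end of the path the two partners stand as drawn: `C/[N:5]=[N+:9](\C)[N-:7]C(=O)C(F)(F)F.CO[C:4](C)=[CH2:8]>>CO[C@@:4]1(C)[N:7](C(=O)C(F)(F)F)[N:9](C)[N:5](C)[CH2:8]1`. As drawn, from left to right, this step is a 1,3-dipolar cycloaddition of an azimine to an alkene.

Take the left-hand partner, `C/[N:5]=[N+:9](\C)[N-:7]C(=O)C(F)(F)F`, atom by atom. It holds a chain of three nitrogens. N5 carries a methyl group and is drawn with a double bond to N9. N9, the middle atom, carries a second methyl group and a formal positive charge. N7, at the other end of the chain, carries the formal negative charge and the trifluoroacetyl group. The right-hand partner, `[CH2:8]=[C:4](C)OC`, has a carbon-carbon double bond between C4 and C8. C4 bears a methoxy group and a methyl group, and C8 is the methylene end.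

Now compare the right-hand side of the reaction. Two bonds form: N5-C8 and N7-C4. The new ring has five atoms: C4, C8, N5, N9 and N7. N5-N9 drops to a single bond, and C8-C4 drops to a single bond. C4 ends up as a ring carbon holding the methoxy group, the methyl group, N7 and C8. The transition state on this path is exo. Endo and exo go by the alkene's methyl group here, and not by its ether group.

Three things stay open: where the transition state lies, how high it stands, and in what order the two new bonds come. For everything that comes next, barriers are counted from the complex of the two partners; unless something else is named they are given in electronic energy, in the gas phase, at B3LYP-D3(BJ)/def2-SVP. The bond orders are of Wiberg's kind, in the IAO basis.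

Keep your eye on N5 and C8, and on N7 and C4. 26% into the stretch of the path in which the bonds change, the electronic energy at B3LYP-D3(BJ)/def2-SVP in the gas phase stands at 9.8 kcal/mol above the complex of the two partners; N5-C8 is 2.24 Å long (bond order 0.22), N7-C4 is 2.67 Å long (0.09).

Where does the transition state lie? The transition state comes at 43% of the stretch of the path in which the bonds change, and judged by how far the bond changes have come, the transition state is early.

How high is the climb to it? The climb comes out as a 12.8 kcal/mol barrier in electronic energy above the complex of the two partners at B3LYP-D3(BJ)/def2-SVP in the gas phase. Beside it stands an 18.3 kcal/mol barrier in electronic energy above the complex of the two partners at ωB97M-V/def2-TZVP//B3LYP-D3(BJ)/def2-SVP in the gas phase.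

Which of the two new bonds has come further at the transition state? N5-C8 is further along than N7-C4 at the transition state.

And do the two change together or one after the other? Along the path N7-C4 lags behind N5-C8. N5-C8 is half changed at 44% of the stretch of the path in which the bonds change, and N7-C4 is half changed at 70% of that stretch. The path has a single stage.

Look once more at N5-C8 and N7-C4. 98% into the stretch of the path in which the bonds change, the electronic energy at B3LYP-D3(BJ)/def2-SVP in the gas phase stands at 16.6 kcal/mol below the complex of the two partners; N5-C8 is 1.47 Å long (bond order 0.99), N7-C4 is 1.66 Å long (0.80). At 98% of that stretch the path is not yet at its end: the energy there lies 13.7 kcal/mol above the minimum at the product end of the path. The calculation finds a reaction energy in electronic energy between the minima at the two ends of the path at B3LYP-D3(BJ)/def2-SVP in the gas phase that comes to -30.3 kcal/mol.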